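In `C[C:3]([O:5][C@H:9](OC(F)(F)F)[CH:6]=[CH2:8])=[CH2:7]` the oxygen O5 links two unsaturated fragments. On one side it is bonded to C3, which carries a methyl group and a double bond to the methylene end C7. On the other side it is bonded to C9, which carries a trifluoromethoxy group and the vinyl unit made of C6 and C8. The product is `C[C:3](=[O:5])[CH2:7][CH2:8]/[CH:6]=[CH:9]\OC(F)(F)F`. Reading one structure against the other, C7-C8 forms and O5-C9 breaks. C3-O5 rises to a double bond and C9-C6 rises to a double bond. C7-C3 drops to a single bond and C6-C8 drops to a single bond. The reacting atoms form a ring of six atoms at the transition state, in the boat shape.

The forecaster reasoned that the methyl group on C3 would give a slight acceleration. It reasoned that an oxygen substituent on C9 should stabilise the carbon whose bond to O5 is parting, and that this should bring the barrier down. The forecaster expected the boat arrangement to cost extra energy against that. For the reaction energy, the forecaster thought that making a ketone would drive the step. It expected some offset from the loss of the two geminal oxygens at C9 and from a cis enol ether in the product.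

A convention is needed before any energy is quoted: what follows is electronic energy at ωB97M-V/def2-TZVP on geometries from B3LYP-D3(BJ)/def2-SVP in the gas phase wherever nothing else is named, with each barrier counted from the reactant at its lowest located minimum. For the saddle point the calculation gives a barrier of 35.9 kcal/mol in electronic energy above the reactant at its lowest located minimum at ωB97M-V/def2-TZVP//B3LYP-D3(BJ)/def2-SVP in the gas phase. Concerning this height, the blind forecast of 32.0 kcal/mol for the barrier in electronic energy above the reactant at its lowest located minimum at ωB97M-V/def2-TZVP//B3LYP-D3(BJ)/def2-SVP in the gas phase was 3.9 kcal/mol too low. The blind forecast of -16.0 kcal/mol for the reaction energy in electronic energy between the separate, relaxed molecules of the two sides at ωB97M-V/def2-TZVP//B3LYP-D3(BJ)/def2-SVP in the gas phase was 2.4 kcal/mol too high.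

The same saddle point can also be quoted in other kinds of energy. Zero-point energy is the vibrational energy that a molecule keeps even in its lowest vibrational state. As to that correction, going from electronic energy to electronic energy with zero-point energy at B3LYP-D3(BJ)/def2-SVP in the gas phase lowers the barrier, counted from the reactant at its lowest located minimum, by 1.1 kcal/mol. Going from electronic energy to enthalpy at B3LYP-D3(BJ)/def2-SVP in the gas phase lowers the barrier, counted from the reactant at its lowest located minimum, by 1.5 kcal/mol. With the harmonic thermal terms included, going from electronic energy to free energy (harmonic, 1 atm) at B3LYP-D3(BJ)/def2-SVP in the gas phase moves the barrier, counted from the reactant at its lowest located minimum, by 0.2 kcal/mol, which counts as about the same. Once the low modes and the standard state are treated differently, the computed value is a barrier of 35.3 kcal/mol in free energy (low modes after Grimme, 1 M) above the reactant at its lowest located minimum at ωB97M-V/def2-TZVP//B3LYP-D3(BJ)/def2-SVP in the gas phase.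

The starting point of the count is the remaining choice. The same saddle point also has a barrier of 34.9 kcal/mol in electronic energy above the minimum at the reactant end of the path at ωB97M-V/def2-TZVP//B3LYP-D3(BJ)/def2-SVP in the gas phase.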